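What could the forecaster see, and what could it not see? It saw the structures and the bonds that change, and it saw no number from the calculation. The reaction as drawn is `c1(O)c(nc([C@@H]2CCC[N:8]2C)n(c1=O)C)C(NCc1ccc(F)cc1)=O.[CH3:3][Br:4]>>c1([C@H]2[N+:8](C)(CCC2)[CH3:3])nc(c(c(n1C)=O)O)C(=O)NCc1ccc(cc1)F.[Br-:4]`. What happens here is a displacement of halide from an alkyl halide by a tertiary amine. What can be read from the drawing alone? The substrate carries a saturated five-membered ring, and the ring nitrogen bears a methyl group. That nitrogen is N8. The rest of the substrate, a substituted six-membered ring with a hydroxyl group and an amide side chain, changes no bond in the drawing. The bromomethane has one carbon, C3, bonded to Br4. Two bonds change: N8-C3 forms and C3-Br4 breaks. In the product, N8 has four bonds to carbon and a positive formal charge, and Br4 stands alone as an anion.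

What has to be weighed before anyone can name a height? The forecaster reasoned that two neutral partners would give a cation and an anion. It expected strong charge separation at the transition state. The forecaster thought that nothing outside the molecules would stabilise that charge, and it judged this to be the main push on the barrier. The forecaster judged N8 to be a fairly good nucleophile. It thought the branched ring carbon beside N8 would lower the basicity slightly. The forecaster expected some help from the polarisable substituents and the molecular dipole. The forecaster guessed one figure for the barrier from these considerations.

And the shape of the transition state? The forecaster expected it to be late because the ion pair would be poorly stabilised. It reasoned that charge would have to develop substantially before the energy turned over. The forecaster expected C3-Br4 to be greatly stretched, and it expected N8-C3 to be fairly advanced. It guessed a length for each.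

What is the barrier, then? The source of both energies and geometries is a neural network potential, OrbMol v2. The scale is gas-phase free energy (298 K, 1 atm, low modes treated after Grimme), from the partners' complex, unless said otherwise. The calculation arrives at a barrier of 30.6 kcal/mol. The blind forecast of 23.0 kcal/mol for the barrier proved 7.6 kcal/mol too low. The barrier rests on one initial conformer.

Which line does the attack take? The computed saddle point shows N8-C3-Br4 at 179° at the transition state. GFN2-xTB gave both the charges and the Wiberg bond orders. Where has the charge gone? The substrate has given up charge at the transition state, and the bromomethane has taken up charge at the saddle point.

The two bonds remain to be examined. The saddle point shows N8-C3 with a bond order of 0.41 in the transition state and C3-Br4 with a bond order of 0.53. What lengths stand beside those orders? For the bond that breaks, the computation finds C3-Br4 of length 1.94 Å at the reactant end and a C3-Br4 distance of 2.50 Å at the saddle point. The guess of 2.50 Å for C3-Br4 came out right to the printed digit. The bond that forms shows N8-C3 at 1.50 Å at the end of the path and an N8-C3 distance of 1.92 Å at the saddle. The guess of 2.05 Å for N8-C3 ended up 0.13 Å too long. The potential stands in for ωB97M-V with def2-TZVPD.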